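At the reactant end of the path two separate molecules lie side by side. One is `N#C[C:3]#[N+:5][O-:6]`, a linear chain in which C3 carries a cyano group and is triply bonded to N5, which bears a formal positive charge and is joined to the negatively charged O6. The other is `N#C[C:1]1=[CH:2]CCC1=O`, a five-membered carbon ring with a ketone group. Its ring double bond runs between C1, which holds a second cyano group and is the neighbour of the carbonyl carbon, and C2, which holds one hydrogen. The product `N#C[C:3]1=[N:5][O:6][C@@H:2]2CCC(=O)[C@:1]12C#N` shows what has to happen. C3-C1 forms and O6-C2 forms, so a new five-membered ring made of C3, N5, O6, C2 and C1 is fused onto the carbon ring. In the drawn structures C3-N5 drops to a double bond and C1-C2 drops to a single bond. At the saddle point the reacting atoms form a ring of five atoms.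

Several things are open. Does the path pass through an intermediate or run straight to the product? Where on it does the transition state lie? How far have the two new bonds come there, and how high is the barrier?

Two conventions are needed to follow the path. For the bonding, the charges are IAO charges and the bond orders are of Wiberg's kind, in the IAO basis. For the energies, what follows is electronic energy at B3LYP-D3(BJ)/def2-SVP in the gas phase wherever nothing else is named, with each barrier counted from the complex of the two partners.

The two contacts to watch are the carbon-carbon distance between C3 and C1 and the oxygen-carbon distance between O6 and C2. Near the start of the stretch the calculation places the atoms as follows: at 3% of the stretch of the path in which the bonds change the electronic energy at B3LYP-D3(BJ)/def2-SVP in the gas phase is 11.1 kcal/mol above the complex of the two partners, with C3-C1 at 2.61 Å (bond order 0.04), O6-C2 at 2.45 Å (0.07).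

As for the form of the profile, the path runs in one stage. The next thing to look for is the top of that profile, and the transition state lies at 38% of the stretch of the path in which the bonds change. There the same two contacts can be set against each other: at the transition state, O6-C2 and C3-C1 are about equally far along. Measured against the whole change that the bonds undergo, judged by how far the bond changes have come, the transition state is early.

Beyond the saddle point the same pair of distances and bond orders remains the thing to read, now on the product side of the top: at 48% of the stretch of the path in which the bonds change the electronic energy at B3LYP-D3(BJ)/def2-SVP in the gas phase is 18.0 kcal/mol above the complex of the two partners, with C3-C1 at 2.11 Å (bond order 0.40), O6-C2 at 2.05 Å (0.40). The midpoints of the two bond changes are also located: C3-C1 reaches half of its change at 53% of the stretch of the path in which the bonds change, and O6-C2 reaches half of its change at 53% of that stretch.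

What remains is the height of the top itself. The path's own profile yields a 19.4 kcal/mol barrier in electronic energy above the complex of the two partners at B3LYP-D3(BJ)/def2-SVP in the gas phase. A single-point energy on the same geometries gives a 20.9 kcal/mol barrier in electronic energy above the complex of the two partners at ωB97M-V/def2-TZVP//B3LYP-D3(BJ)/def2-SVP in the gas phase.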